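Which bonds change in this step, and which groups sit at its reacting atoms? Read the groups straight off the drawing: `Fc1c(F)c(F)c(S[C:7]([O:8][CH2:2][CH:4]=[CH2:9])=[S:5])c(F)c1F>>Fc1c(F)c(F)c(S[C:7](=[O:8])[S:5][CH2:9][CH:4]=[CH2:2])c(F)c1F`. The step drawn here, read from left to right, is a [3,3] rearrangement of an O-allylic thiono compound to the S-allylic thiolo compound, drawn as one step. In the reactant, C7 is the centre: it carries the sulfur S5 by a double bond, the oxygen O8 by a single bond, and a further, unlabelled sulfur by a single bond. That further sulfur links C7 to a pentafluorophenyl ring, which has six carbons, five bearing fluorine and the sixth bearing the sulfur. O8 carries an allyl group, attached through the methylene carbon C2. C2 bears two hydrogens and is bonded to C4, which bears one hydrogen and holds a double bond to the terminal methylene carbon C9. Neither C2 nor C9 carries any substituent beyond its two hydrogens. The product is a carbonyl compound: O8 is the carbonyl oxygen on C7, and the two neighbours held by single bonds to C7 are S5 and the sulfur of the pentafluorophenyl group. S5 carries the allyl group, attached through C9, and C2 stands as the terminal methylene carbon. On the product side, S5-C9 is the new bond, and O8-C2 is lost. C7-O8 rises to a double bond, and S5-C7 drops to a single bond. Along the allyl chain, C2-C4 rises to a double bond, and C4-C9 drops to a single bond. A reaction energy is the difference between the reactant and the product, each at its lowest located minimum; electronic energies in the gas phase are used throughout; one set of geometries, optimised at B3LYP-D3(BJ)/def2-SVP, serves both levels. This step's reaction energy is -13.0 kcal/mol at M06-2X/def2-TZVP and -14.4 kcal/mol at ωB97M-V/def2-TZVP; that is a shift of -1.4 kcal/mol. Over 344 counted steps of this class, the same change of level shifts the reaction energy by -1.4 kcal/mol in the median, by -1.8 kcal/mol to -1.1 kcal/mol in eight of ten; this step is among those counted and lies inside that span. On a further step of the class, its reaction energy at M06-2X/def2-TZVP less 1.4 kcal/mol stands for the one at ωB97M-V/def2-TZVP, usually to within 0.4 kcal/mol (how far that span reaches from its median); that margin is on the change of level alone. Worked on this step, -13.0 kcal/mol less 1.4 kcal/mol makes -14.4 kcal/mol: the value at ωB97M-V/def2-TZVP, to the tenth.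

How often such an estimate holds was counted on some computed cases of the class; for further cases it may hold less often.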